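`F[C:4][F:9].CC[C:7]#[C:8]C1OCCO1>>CC[C:7]1=[C:8](C2OCCO2)[C:4]1(F)[F:9]`

`[F:9][C:4][F:2].CC[C:7]#[C:8]c1ccc(C#N)cc1>>CC[C:7]1=[C:8](c2ccc(C#N)cc2)[C:4]1([F:9])[F:2]`

The two reactions shown share their class: either one, taken from left to right as drawn, is an addition of a singlet carbene to an alkyne (a cyclopropene forms).

The single change between the two structures is the group on C8: the 1,3-dioxolan-2-yl member has a 1,3-dioxolan-2-yl group there, and the 4-cyanophenyl member has a 4-cyanophenyl group. On the left-hand side of each reaction stand two separate molecules. One is common to both members: a carbon atom, C4, bearing two fluorine atoms and nothing else. The other is an alkyne, in which a triple bond joins C7 and C8, with an ethyl group on C7 and the varied group on C8. On the right-hand side of each reaction stands one molecule, a cyclopropene, whose ring consists of C4, C7 and C8. The right-hand side has two bonds that the left-hand side lacks, C4-C7 and C4-C8. The link between C7 and C8 is a triple bond on the left-hand side and a double bond on the right-hand side, so one of its three bonds is gone. The varied group stands directly on C8, an atom whose bonds change, on both sides of each reaction: on an alkyne carbon at the left, on a ring carbon of the cyclopropene at the right. In the 1,3-dioxolan-2-yl member, the attachment is through the ring carbon between the two oxygen atoms, which stand next to that carbon. In the 4-cyanophenyl member, the attachment is through a ring carbon of the benzene ring, and the cyano group lies further off, on the ring carbon opposite.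

The reaction energies compared come from the single level B3LYP-D3(BJ)/def2-SVP, for the gas phase; two reaction energies within 1.0 kcal/mol of each other are too close to call; otherwise the more negative one is named as the lower; reactants and products keep the structures optimised at B3LYP-D3(BJ)/def2-SVP, where their harmonic frequencies are computed as well; a reaction energy is, for both members, the difference between the separate, relaxed molecules of the two sides, left-hand side subtracted from right-hand side; in the free energies the temperature is 298.15 K and each molecule is an ideal gas at 1 atm; both reactions join two molecules into one; the entropy lost with the free motion of two molecules enters only the free energy, with a plus sign.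

In electronic energy the reaction energy of the 1,3-dioxolan-2-yl member is -59.4 kcal/mol and that of the 4-cyanophenyl member -56.6 kcal/mol: a difference of 2.8 kcal/mol, and the 1,3-dioxolan-2-yl member lies lower.

In free energy, -41.4 kcal/mol is computed as the reaction energy of the 1,3-dioxolan-2-yl member, -39.7 kcal/mol as that of the 4-cyanophenyl member; the difference comes to 1.7 kcal/mol, and the lower value belongs to the 1,3-dioxolan-2-yl member.

The difference, the 4-cyanophenyl member's reaction energy less the 1,3-dioxolan-2-yl member's, is what a formal exchange would cost or give: the 4-cyanophenyl member's reaction forwards together with the 1,3-dioxolan-2-yl member's backwards.

The shifts from electronic energy to free energy are +18.0 kcal/mol (the 1,3-dioxolan-2-yl member) and +16.9 kcal/mol (the 4-cyanophenyl member); that takes the difference from +2.8 kcal/mol to +1.7 kcal/mol: a change of 1.1 kcal/mol.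

For this class the count runs over 177 pairs, which draw on 135 reactions: the median sizes are 15.8 kcal/mol for the shift of a reaction energy and 0.5 kcal/mol for the change of a difference; in eight pairs out of ten the change stays at 1.0 kcal/mol or less; 79 pairs can be ranked in electronic energy, and in free energy the ranking is unchanged in 53, reversed in none and lost, as too close, in 26; this pair was itself counted.

For one more pair from the class, take the difference in free energy to be its value in electronic energy: within 1.0 kcal/mol of that value eight times out of ten; in 53 of the 79 ranked pairs the lower member stays the same; one reaction energy alone shifts by 15.8 kcal/mol in the median, at least double the 0.5 kcal/mol of a difference; whether the harmonic treatment is right in itself, these counts do not say.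

The rule, applied to this pair, misses by 1.1 kcal/mol, outside the 1.0 kcal/mol allowed; the ranking is the same both times: the 1,3-dioxolan-2-yl member lies lower in electronic energy and in free energy.

How often such an estimate holds was counted on some computed cases of the class; for further cases it may hold less often.

On the same geometries the more reliable ωB97M-V/def2-TZVP gives electronic reaction energies of -52.6 kcal/mol for the 1,3-dioxolan-2-yl member and -50.8 kcal/mol for the 4-cyanophenyl member. In free energy, by the same corrections as above, they become -34.6 kcal/mol for the 1,3-dioxolan-2-yl member and -33.9 kcal/mol for the 4-cyanophenyl member, so there the two reaction energies are too close to rank.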